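Start with what the drawings alone settle. The furan `Br[c:8]1o[cH:6][cH:4][cH:2]1` carries bromine on C8, one of the two carbons next to the ring oxygen; the other, C6, carries only hydrogen. Between them lie C2 and C4. The partner `F[B-](F)(F)/[O+]=C\[CH:1]=[CH:5]\C(F)(F)F` is an alkene, C1 and C5, with a trifluoromethyl group on C5 and, on C1, an aldehyde carbon whose oxygen holds a boron trifluoride unit. In the product `F[B-](F)(F)/[O+]=C\[C@@H:1]1[C@@H:6]2O[C@@:8](Br)([CH:2]=[CH:4]2)[C@H:5]1C(F)(F)F` the substituted ends have met: C8-C5 forms, joining the bromine-bearing carbon to the trifluoromethyl-bearing carbon, and C6-C1 forms on the other side. C2-C4 rises to a double bond, and C5-C1 drops to a single bond. The reacting atoms make a ring of six at the transition state, and its shape is exo, with the aldehyde carbonyl group s-trans to the C5-C1 double bond and with boron syn.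

That is all the drawings tell. What remains open? Do the two new bonds close in step with one another, or does one go before the other? Where on the path does the transition state lie? How high is it?

Two conventions have to be fixed before any number means anything. On energies, what follows is electronic energy at B3LYP-D3(BJ)/def2-SVP in the gas phase wherever nothing else is named, with each barrier counted from the complex of the two partners. On bonding, by bond order is meant the Wiberg bond order in the IAO basis, by charge the IAO charge.

Now walk the path from the reactant end, watching the two carbon-carbon gaps. Where do the four atoms stand at the start of the stretch, and what has been paid by then? In the calculation, at 2% of the stretch of the path in which the bonds change the electronic energy at B3LYP-D3(BJ)/def2-SVP in the gas phase is 3.5 kcal/mol above the complex of the two partners, with C8-C5 at 2.66 Å (bond order 0.08), C6-C1 at 2.83 Å (0.04).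

The next thing to know is the position of the top. According to the computed path, the transition state lies at 50% of the stretch of the path in which the bonds change. What do the two gaps look like there? The optimised saddle point supplies the answer: at 50% of the stretch of the path in which the bonds change the electronic energy at B3LYP-D3(BJ)/def2-SVP in the gas phase is 13.4 kcal/mol above the complex of the two partners, with C8-C5 at 1.94 Å (bond order 0.54), C6-C1 at 2.50 Å (0.19).

A sceptic asks whether the height depends on the method. The climb itself comes out as a barrier of 13.4 kcal/mol in electronic energy above the complex of the two partners at B3LYP-D3(BJ)/def2-SVP in the gas phase. A single-point energy on the same geometry yields a barrier of 15.6 kcal/mol in electronic energy above the complex of the two partners at ωB97M-V/def2-TZVP//B3LYP-D3(BJ)/def2-SVP in the gas phase.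

Beyond the top, the thing to watch is whichever gap is still open. What is left to do near the product end? There, at 98% of the stretch of the path in which the bonds change the electronic energy at B3LYP-D3(BJ)/def2-SVP in the gas phase is 2.9 kcal/mol above the complex of the two partners, with C8-C5 at 1.59 Å (bond order 0.91), C6-C1 at 1.72 Å (0.78).

The question of sequence needs a measure that covers the whole path instead of single points. One such measure is the place where each bond reaches its midpoint of change: C8-C5 is half changed at 46% of the stretch of the path in which the bonds change, and C6-C1 is half changed at 75% of that stretch. Is the change then split into separate episodes? The calculation finds that along the path the bonds change in one stage. As for the sequence within it, along the path C6-C1 lags behind C8-C5.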